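`CC(=O)[N-:3]/[N+:4](C)=[N:6]/C.FC(F)(F)[C:9]#[C:1]C(F)(F)F`

Let us start with what sits on the reacting atoms. N3 carries an acetyl group, N4 and N6 each carry a methyl group, and C9 and C1 each carry a trifluoromethyl group. On the board we write `CC(=O)[N-:3]/[N+:4](C)=[N:6]/C.FC(F)(F)[C:9]#[C:1]C(F)(F)F>>CC(=O)[N:3]1[N:4](C)[N:6](C)[C:9](C(F)(F)F)=[C:1]1C(F)(F)F`.

The step drawn here, read from left to right, is a 1,3-dipolar cycloaddition of an azimine to an alkyne.

N6-C9 and N3-C1 are the two bonds that form, and a ring of five atoms closes. C9-C1 drops to a double bond, and N6-N4 drops to a single bond.

What would we read from these structures alone? The forecaster reasoned that the acetyl group would pull charge from N3 into the carbonyl and that N6 would be the better donor. The two trifluoromethyl groups should make the alkyne strongly electron-poor, so the filled orbital of the dipole should meet the empty orbital of the alkyne. That interaction should ease the climb, but bending the alkyne and distorting the acylated azimine should cost energy. The forecaster reasoned that two new carbon-nitrogen single bonds and a carbon-carbon double bond would replace a triple bond and a nitrogen-nitrogen double bond. It expected energy to be released, and it thought that losing the stabilisation of the acylated dipole would temper the release.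

Now we turn to the calculation, beginning with the convention for our energies: barriers are counted from the separated molecules; unless something else is named they are given in electronic energy, in the gas phase, at ωB97M-V/def2-TZVP//B3LYP-D3(BJ)/def2-SVP. For this saddle point the calculation arrives at a barrier in electronic energy above the separated molecules at ωB97M-V/def2-TZVP//B3LYP-D3(BJ)/def2-SVP in the gas phase that comes to 6.7 kcal/mol. The blind forecast of 14.0 kcal/mol for the barrier in electronic energy above the separated molecules at ωB97M-V/def2-TZVP//B3LYP-D3(BJ)/def2-SVP in the gas phase lies 7.3 kcal/mol over the calculated value.

Let us walk through the other kinds of energy. Zero-point energy is the vibrational energy that a molecule keeps even in its lowest vibrational state. With that term included, the board carries a barrier in electronic energy with zero-point energy above the separated molecules at ωB97M-V/def2-TZVP//B3LYP-D3(BJ)/def2-SVP in the gas phase that comes to 8.1 kcal/mol. Enthalpy is the next kind we write down, with a barrier in enthalpy above the separated molecules at ωB97M-V/def2-TZVP//B3LYP-D3(BJ)/def2-SVP in the gas phase that comes to 7.5 kcal/mol. Free energy with harmonic modes comes next, and here we have a barrier in free energy (harmonic, 1 atm) above the separated molecules at ωB97M-V/def2-TZVP//B3LYP-D3(BJ)/def2-SVP in the gas phase that comes to 22.9 kcal/mol. Grimme's treatment of the low modes gives us a barrier in free energy (low modes after Grimme, 1 atm) above the separated molecules at ωB97M-V/def2-TZVP//B3LYP-D3(BJ)/def2-SVP in the gas phase that comes to 22.6 kcal/mol. The standard state comes at the end of this walk, and the harmonic treatment gives a barrier in free energy (harmonic, 1 M) above the separated molecules at ωB97M-V/def2-TZVP//B3LYP-D3(BJ)/def2-SVP in the gas phase that comes to 21.0 kcal/mol. With Grimme's low modes we write a barrier in free energy (low modes after Grimme, 1 M) above the separated molecules at ωB97M-V/def2-TZVP//B3LYP-D3(BJ)/def2-SVP in the gas phase that comes to 20.7 kcal/mol.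

Where does the step lead? The two sides show a reaction energy of -70.4 kcal/mol in electronic energy between the separate, relaxed molecules of the two sides at ωB97M-V/def2-TZVP//B3LYP-D3(BJ)/def2-SVP in the gas phase. The blind forecast of -46.0 kcal/mol for the reaction energy in electronic energy between the separate, relaxed molecules of the two sides at ωB97M-V/def2-TZVP//B3LYP-D3(BJ)/def2-SVP in the gas phase lies 24.4 kcal/mol over the calculated value. The path shows a reaction energy of -59.4 kcal/mol in electronic energy between the minima at the two ends of the path at ωB97M-V/def2-TZVP//B3LYP-D3(BJ)/def2-SVP in the gas phase. We also note a reaction energy of -58.6 kcal/mol in electronic energy between the minima at the two ends of the path at B3LYP-D3(BJ)/def2-SVP in the gas phase.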